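Question: which bonds change in `[CH2:4]=[O+:9][O-:2].CC/[CH:1]=[CH:5]\C>>CC[C@@H:1]1[CH2:4][O:9][O:2][C@@H:5]1C`, and what stands at the reacting atoms?

As drawn, from left to right, this step is a 1,3-dipolar cycloaddition of a carbonyl oxide to an alkene.

The bonds to make are C4-C1 and O2-C5, both new on the product side. No atom pair loses its bond altogether: C4-O9 drops to a single bond, and C1-C5 drops to a single bond. Two molecules stand on the left. The carbonyl oxide has a methylene carbon, C4, bonded to O9, which carries the formal positive charge; O9 is bonded to O2, which carries the formal negative charge. The alkene is a five-carbon chain with its double bond between C1 and C5, drawn cis: C1 bears an ethyl group, C5 a methyl group, and each also bears one hydrogen. One molecule stands on the right, with no formal charges. It is a saturated five-membered ring of three carbons and two adjacent oxygens. The ethyl and methyl groups sit on neighbouring ring carbons, both drawn as defined stereocentres.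

Both levels are run on one set of geometries, from B3LYP-D3(BJ)/def2-SVP; a reaction energy is the difference between the separate, relaxed molecules of the two sides; the energies are electronic, in the gas phase. This step's reaction energy is -68.1 kcal/mol at B3LYP-D3(BJ)/def2-SVP and -71.7 kcal/mol at ωB97M-V/def2-TZVP, a shift of -3.6 kcal/mol. For this class (241 counted steps), the same change of level shifts the reaction energy by -4.2 kcal/mol in the median, by -5.1 kcal/mol to -3.0 kcal/mol in eight of ten; among those counted, this step lies inside that span. As to a further step of the class, the reaction energy at ωB97M-V/def2-TZVP is estimated as the one at B3LYP-D3(BJ)/def2-SVP less 4.2 kcal/mol, with a margin of 1.2 kcal/mol, that span's farthest reach from its median; the margin tells how well the one level can stand in for the other in this class, not how accurate either is. On this step: -68.1 kcal/mol less 4.2 kcal/mol gives -72.3 kcal/mol; the calculation at ωB97M-V/def2-TZVP has -71.7 kcal/mol, 0.6 kcal/mol away, inside the margin.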